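`C[S@:6](=O)[O:1][CH2:4][C:3]#[C:2]C1CCCC1`

Five atoms make up the ring in which the bonds change: O1, S6, C2, C3 and C4. The step, with these atoms labelled, is `C[S@:6](=O)[O:1][CH2:4][C:3]#[C:2]C1CCCC1>>C[S@:6](=O)(=[O:1])[C:2](C1CCCC1)=[C:3]=[CH2:4]`.

The step drawn here, read from left to right, is a [2,3] rearrangement of a propargyl sulfinate to an allenyl sulfone.

What has to change in this ring? In the reactant, S6 carries a methyl group, a doubly bonded oxygen and O1, and O1 is joined to the methylene carbon C4. C4 stands on the triple bond between C3 and C2, and C2 bears the cyclopentyl ring. In the product, S6 is bound to C2, which keeps the cyclopentyl ring, and C4 is a terminal methylene carbon. So C2-S6 forms and C4-O1 breaks. C3-C4 rises to a double bond, and O1-S6 rises to a double bond as well. C2-C3, a triple bond in the reactant, is a double bond in the product.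

Does an intermediate lie between the two structures, with one of these changes complete before the other starts? The path runs in one stage.

How long are the two reacting bonds at the saddle point? The optimised structure has C2-S6 at 2.38 Å and C4-O1 at 1.99 Å at the transition state. The two ends of the path give the scale for these distances, with C4-O1 measuring 1.43 Å at the reactant end of the path and C2-S6 measuring 1.83 Å at the product end of the path.

How far has each bond come by that point? By bond order is meant the Wiberg bond order in the IAO basis, by charge the IAO charge, at B3LYP-D3(BJ)/def2-SVP. On this measure, C2-S6 has made 38% of its change in bond order at the transition state, and C4-O1 has made 58% of its change in bond order.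

Do the two bonds change in step, or does one run ahead of the other? Along the path C2-S6 lags behind C4-O1.

Where between reactant and product does the saddle point lie? On average the two forming and breaking bonds stand at 48% of their change in bond order at the transition state, and this is a central transition state.

Does charge shift between O1 and S6 while the ring reorganises? The reactant end of the path has O1 with a charge of -0.57 e at the reactant end of the path and S6 with a charge of 1.24 e. The saddle point of the same atoms has O1 with a charge of -0.74 e at the transition state and S6 with a charge of 1.48 e.

Only now comes the question of energy, and the convention needs stating: the setting, unless another is named: enthalpy, ωB97M-V/def2-TZVP//B3LYP-D3(BJ)/def2-SVP, the gas phase; a barrier is measured from the reactant at its lowest located minimum. How high is the climb to this structure? The calculation arrives at a barrier above the reactant at its lowest located minimum, in enthalpy at ωB97M-V/def2-TZVP//B3LYP-D3(BJ)/def2-SVP in the gas phase that comes to 31.5 kcal/mol.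

What happens to that climb once the gas phase gives way to a continuum medium? In the case of acetonitrile, the barrier, counted from the reactant at its lowest located minimum, falls by 1.8 kcal/mol on the way from the gas phase into a conductor-like polarizable continuum model of acetonitrile, at B3LYP-D3(BJ)/def2-SVP, in electronic energy.

Where does the step end, once the allenyl sulfone has formed? Its end point is a reaction energy between the reactant and the product, each at its lowest located minimum, in enthalpy at ωB97M-V/def2-TZVP//B3LYP-D3(BJ)/def2-SVP in the gas phase that comes to -11.1 kcal/mol.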